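`F[C:11]([CH:6]=[CH2:5])=[CH2:9].O=C1C=CC(=O)[CH:1]=[C:8]1Cl`
`F[C:11]([CH:6]=[CH2:5])=[CH2:9].O=C1C=C(Cl)C(=O)[CH:2]=[CH:4]1`

Start with what you can read off the drawing. The diene `F[C:11]([CH:6]=[CH2:5])=[CH2:9]` carries fluorine on C11, right next to the end carbon C9, and its other end, C5, is a plain methylene end on C6. The quinone `O=C1C=CC(=O)C(Cl)=C1` has two ring carbon-carbon double bonds. In one of them, C1-C8, chlorine sits on C8 and hydrogen on C1. In the other, C2-C4, each carbon carries a hydrogen. All four of these carbons stand next to a carbonyl group, and C2 is the one beside the carbonyl that also touches the chlorine-bearing carbon.

So where can the diene go? Either double bond can take it, and each can take it two ways round. On C2-C4, path 1 and path 2 form C5-C4 and C9-C2, while path 3 and path 4 form C5-C2 and C9-C4. On C1-C8, path 5 and path 6 form C5-C8 and C9-C1, while path 7 and path 8 form C5-C1 and C9-C8. Each pair then splits by name: path 1, path 3, path 5 and path 7 are endo, and path 2, path 4, path 6 and path 8 are exo. In all eight, the reacting atoms form a ring of six atoms at the transition state.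

Which would you bet on from the structures alone? The forecaster judged that a diene end reaching C8 would have to pass over the chlorine. It reasoned that this cost should outweigh any gain in electrophilicity from the halogen. The forecaster argued that the four paths on C2-C4 would all lie below the four on C1-C8. The forecaster reasoned that the fluorine on C11 would push electron density to C9, and it thought that C9 would be the more nucleophilic end. On C1-C8, the chlorine was thought to push the accepting character onto C1, and the pairing of C9 with C1 should lie below that of C9 with C8. On C2-C4, the forecaster reasoned that the carbonyl beside the chlorine-bearing carbon would be the more electron-poor one. It expected that C9 would bond to C4, the carbon in the beta position to that carbonyl. The forecaster expected that each endo path would sit below its exo partner.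

Unless something else is named, an energy here is an electronic energy at ωB97M-V/def2-TZVP on geometries from B3LYP-D3(BJ)/def2-SVP in the gas phase, and a barrier is counted from the separated molecules. Now the eight barriers: the blind forecast that the barriers would rise in the order path 3, path 1, path 4, path 2, path 5, path 6, path 7 and path 8 does not hold: in rising order of the barrier in electronic energy above the separated molecules at ωB97M-V/def2-TZVP//B3LYP-D3(BJ)/def2-SVP in the gas phase: path 3, 14.3 kcal/mol, and path 1, 14.6 kcal/mol, about the same; path 5, 15.9 kcal/mol, and path 7, 15.9 kcal/mol, about the same; path 4, 17.1 kcal/mol, and path 2, 17.2 kcal/mol, about the same; path 8, 18.6 kcal/mol, and path 6, 18.8 kcal/mol, about the same.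

Put path 3 and path 1 side by side, the two endo paths on C2-C4: the barrier in electronic energy above the separated molecules at ωB97M-V/def2-TZVP//B3LYP-D3(BJ)/def2-SVP in the gas phase of path 1 and that of path 3 lie 0.3 kcal/mol apart, which counts as about the same. Path 3 and path 1 lie too close to name a winner. Path 4 forms the same two bonds as path 3, under the exo name: the barrier in electronic energy above the separated molecules at ωB97M-V/def2-TZVP//B3LYP-D3(BJ)/def2-SVP in the gas phase of path 3 lies 2.8 kcal/mol below that of path 4. Path 5 takes the chlorine-bearing bond, endo again: the barrier in electronic energy above the separated molecules at ωB97M-V/def2-TZVP//B3LYP-D3(BJ)/def2-SVP in the gas phase of path 5 lies 1.6 kcal/mol above that of path 3. What of the products? In rising order of the reaction energy in electronic energy between the separate, relaxed molecules of the two sides at ωB97M-V/def2-TZVP//B3LYP-D3(BJ)/def2-SVP in the gas phase: path 8, -45.2 kcal/mol, and path 5, -45.1 kcal/mol, and path 6, -45.1 kcal/mol, and path 7, -45.1 kcal/mol, and path 3, -45.0 kcal/mol, and path 4, -45.0 kcal/mol, and path 1, -44.9 kcal/mol, and path 2, -44.9 kcal/mol, about the same.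

Next, the transition states themselves. By bond order is meant the Wiberg bond order in the IAO basis, at B3LYP-D3(BJ)/def2-SVP. How far have the forming bonds come? The transition state is early in all eight paths. On average the two forming bonds stand at 34% of their change in bond order at the transition state of path 1, and on average the two forming bonds stand at 37% of their change in bond order at the transition state of path 7.

Now look at each pair of forming bonds, beginning with the endo paths on C2-C4. C9-C4 at the transition state of path 3, 2.20 Å, is shorter than C5-C2, 2.28 Å, while C5-C4 at the transition state of path 1, 2.22 Å, and C9-C2, 2.25 Å, are about the same. C9-C2 and C5-C4 are about equally far along at the transition state of path 1. Turn to the chlorine-bearing bond, endo again. C9-C1 at the transition state of path 5, 2.06 Å, is shorter than C5-C8, 2.42 Å, and C9-C1 is further along than C5-C8 at the transition state of path 5. Path 7 pairs the ends the other way round: C9-C8 at the transition state of path 7, 2.36 Å, is longer than C5-C1, 2.09 Å. How evenly do the two bonds form across all eight? In rising order of the synchronicity at the transition state: path 5, 0.73; path 6, 0.81, and path 7, 0.82, about the same; path 8, 0.90, and path 3, 0.92, and path 4, 0.93, about the same; path 2, 0.99, and path 1, 1.00, about the same.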